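Given `O1C[C@@H]([C@@H:6](O)[C@H:2]([O:3][C:1](C)=[O:8])[C@@H]1Cc1nnc(-c2ccccc2)o1)C[C@@H]1O[C@H]1[C@H]([C@@H](O)C)C>>[OH:8][C:1](=[O:3])C.n1nc(-c2ccccc2)oc1C[C@@H]1OC[C@H](C[C@@H]2O[C@H]2[C@@H](C)[C@@H](O)C)[C:6](=[CH:2]1)O`, the forecaster pictured the carbonyl oxygen O8 reaching across to take H6 from C6 as O3-C2 would break.

In kind, the step is a loss of acetic acid from an acetate.

What do the drawn structures themselves require? The acetate sits on a ring of six atoms, one of them oxygen. It is attached to C2 through O3, and the neighbouring ring carbon C6 carries a hydroxyl group and H6. O3-C2 and C6-H6 break, and O8-H6 forms. In the products C2-C6 is a double bond, C6 keeps its hydroxyl group, and acetic acid has C1-O3 as its double bond and C1-O8 as its single bond.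

How high should the barrier be? The forecaster reasoned from a plain secondary acetate as its yardstick. It expected positive charge to gather at C2 in the transition state. It argued that the electron-withdrawing neighbours of C2 would disfavour that charge. The forecaster judged the hydroxyl on C6 to be of small help at that stage. The ring should also have to place H6 and the acetate on the same side, at some cost. A weak contact from the hydroxyl to the ester would be partly lost as well. The forecaster concluded that the barrier should lie slightly above the yardstick.

How long should the two bonds to H6 be? The forecaster expected H6 to stand about equally far from C6 and O8. It reasoned that the strongly basic acetate-like oxygen would pull H6 about to the centre.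

What does the calculation say of the height? Behind both energies and geometries stands the neural network potential OrbMol v2. The potential imitates ωB97M-V with def2-TZVPD. Each electronic energy holds a correction from a small network taught on like steps at the potential's target DFT level. Gas-phase electronic energy is meant, counted from the path's first minimum. The calculation puts the step at a 48.9 kcal/mol barrier. The blind guess of 51.0 kcal/mol for the barrier lies 2.1 kcal/mol over the calculated value. The overall step carries a reaction energy of -4.0 kcal/mol between the minima at either end, with the products still together as one complex. The barrier is that of a single initial conformer.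

What becomes of the ester linkage? O3-C2 is the bond to look at here, with an O3-C2 separation of 1.44 Å at the reactant end of the path and O3-C2 measuring 2.14 Å in the transition state. The bond orders are Wiberg values, computed with GFN2-xTB. Around the acetate stand an O3-C2 bond order of 0.22 at the saddle point, a C1-O8 bond order of 1.36 and a C1-O3 bond order of 1.53. In the ring comes a C2-C6 bond order of 1.33.

And the hydrogen? The two bonds to H6 carry a C6-H6 bond order of 0.51 and an O8-H6 bond order of 0.27. The carbon side has a C6-H6 separation of 1.09 Å at the path's reactant end and C6-H6 measuring 1.26 Å at the saddle. The guess of 1.30 Å for C6-H6 is 0.04 Å longer than the calculated value. The oxygen side has O8-H6 of length 0.98 Å at the path's product end and O8-H6 measuring 1.45 Å at the saddle point. The guess of 1.30 Å for O8-H6 is 0.15 Å shorter than the calculated value. Zero-point energy is not part of the electronic energies, and a hydrogen moves in this step. A hydrogen bond that is not drawn joins a hydroxyl hydrogen to O8 at the start and at the saddle point. Not drawn is a hydrogen bond at the end, from a hydroxyl hydrogen to O3. A hydrogen bond that is not drawn joins the former H6 to a hydroxyl oxygen at the end.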